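You asked: what does swapping one methyl group on the alkene for an acetyl group do to this cycloaddition?

Take the drawings before any energy. Both reactions share the partner `C[N-:5][N+:1]#[C:2]C(F)(F)F`. In it, N5 carries a methyl group and the negative formal charge, N1 carries the positive formal charge, and C2 carries the trifluoromethyl group. The alkene is `[CH2:8]=[C:3](C)C` in the methyl member and `[CH2:8]=[C:3](C)C(C)=O` in the acetyl member. C8 is a methylene end with no substituent. C3 holds one methyl group in both members, and beside it the group that varies. The change therefore sits directly on an atom that gains a bond. C2-C8 forms at one end, N5-C3 forms at the other, C8-C3 drops to a single bond, N1-C2 drops to a double bond, and a ring of five atoms closes in the same step.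

Now for what one would expect from the structures alone. The forecaster reasoned that the trifluoromethyl group would make the dipole electron-poor at C2 and that the dipole would want an electron-rich alkene. It reasoned that two methyl groups on C3 should donate electron density into the double bond and enrich C8, the carbon that C2 would attack. The acetyl group was expected to withdraw electron density and leave C8 unenriched. The forecaster judged that this polarity mismatch would raise the barrier of the acetyl member. The forecaster concluded that the methyl member would have the lower barrier, and it guessed a size for the gap.

The level is ωB97M-V/def2-TZVP//B3LYP-D3(BJ)/def2-SVP in the gas phase and the energies are given in electronic energy, unless something else is named; a barrier is counted from the separated molecules. On the order of the two barriers: the blind forecast that the methyl member would have the lower barrier does not hold: the barrier in electronic energy above the separated molecules at ωB97M-V/def2-TZVP//B3LYP-D3(BJ)/def2-SVP in the gas phase for the methyl member, 6.8 kcal/mol, is higher than that for the acetyl member, 2.2 kcal/mol. The blind forecast of 3.0 kcal/mol for the gap by which the methyl member would lie below the other, both barriers taken in electronic energy above the separated molecules at ωB97M-V/def2-TZVP//B3LYP-D3(BJ)/def2-SVP in the gas phase, came out 7.6 kcal/mol too large. Going from the methyl group to the acetyl group on C3, the barrier in electronic energy above the separated molecules at ωB97M-V/def2-TZVP//B3LYP-D3(BJ)/def2-SVP in the gas phase of the acetyl member lies 4.6 kcal/mol below that of the methyl member.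

Next, look inside the two transition states. The bond orders are of Wiberg's kind, in the IAO basis, at B3LYP-D3(BJ)/def2-SVP. The varied group stands on C3. The bond to ask about next is N5-C3, and then C2-C8 at the other end of the alkene. The two members are about the same in the mean share of their change in bond order that the two forming bonds have made, the share of its change in bond order that C2-C8 has made, the share of its change in bond order that N5-C3 has made and the synchronicity, all at the transition state. Along the path, the transition state is early in both members.

The step ends at the product, `CN1N=C(C(F)(F)F)CC1(C)C` for the methyl member and `CC(=O)[C@@]1(C)CC(C(F)(F)F)=NN1C` for the acetyl member. For the whole step, the reaction energy in electronic energy between the separate, relaxed molecules of the two sides at ωB97M-V/def2-TZVP//B3LYP-D3(BJ)/def2-SVP in the gas phase for the methyl member, -74.9 kcal/mol, is lower than that for the acetyl member, -72.4 kcal/mol.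

Beside the first pair of barriers comes a second pair: the barrier in electronic energy above the separated molecules at B3LYP-D3(BJ)/def2-SVP in the gas phase for the methyl member, 2.1 kcal/mol, is higher than that for the acetyl member, -3.3 kcal/mol.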